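`CS(=O)(=O)[N:5]=[N+:4]=[N-:6].N#C[C:7](C#N)=[CH2:2]`

What does putting a methylsulfonyl group in place of the ethyl group on N5 do to this ring closure?

I begin with the drawn reactions. The methylsulfonyl member is `CS(=O)(=O)[N:5]=[N+:4]=[N-:6].N#C[C:7](C#N)=[CH2:2]>>CS(=O)(=O)[N:5]1[N:4]=[N:6][C:7](C#N)(C#N)[CH2:2]1`. The ethyl member is `CC[N:5]=[N+:4]=[N-:6].N#C[C:7](C#N)=[CH2:2]>>CC[N:5]1[N:4]=[N:6][C:7](C#N)(C#N)[CH2:2]1`. I read the azide and the alkene in each. The azide chain runs N5, N4, N6, and the group sits on N5. The alkene has two cyano groups on C7, and C2 is a bare methylene end. Two bonds form: N5-C2 and N6-C7. The drawn product is a ring of five atoms: N5, N4, N6, C7 and C2. N5-N4 drops to a single bond. C2-C7 drops to a single bond.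

Now I place the change. The varied group stands directly on N5, an atom that gains a bond. Nothing else differs between the two reactions. I have three questions. How high is each barrier? Does the group touch only the bond at its own nitrogen, or does the other new bond respond too? Where does each reaction end?

I need energies now. Here the level is ωB97M-V/def2-TZVP//B3LYP-D3(BJ)/def2-SVP in the gas phase, energies are told in electronic energy and a barrier is measured from the separated molecules, save where something else is named. I take the barrier pair at once. From the ethyl member to the methylsulfonyl member the barrier in electronic energy above the separated molecules at ωB97M-V/def2-TZVP//B3LYP-D3(BJ)/def2-SVP in the gas phase goes up by 6.8 kcal/mol, from 12.1 kcal/mol to 18.9 kcal/mol.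

That is the effect of the swap. Next I look inside each transition state. The bond orders are of Wiberg's kind, in the IAO basis and the charges are IAO charges, at B3LYP-D3(BJ)/def2-SVP.

The group sits on N5. The bond to ask about is therefore the one that N5 makes with C2. How far has N5-C2 come in each member? The two members are about the same in the share of its change in bond order that N5-C2 has made and the charge on C2, all at the transition state.

I move to the other end of the azide. How far has N6-C7 come in each member? The share of its change in bond order that N6-C7 has made at the transition state of the methylsulfonyl member, 29%, is larger than that at the transition state of the ethyl member, 23%.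

Now I take the ethyl member alone and set its two new bonds against each other. At the transition state of the ethyl member, N5-C2 is further along than N6-C7. Where do the two saddle points stand on the path? The transition state is early in both members.

Charges are next, and I start at the atom that carries the group. The charge on N5 at the transition state of the methylsulfonyl member, -0.41 e, is more negative than that at the transition state of the ethyl member, -0.15 e. I go along the chain to its far nitrogen. The charge on N6 at the transition state of the ethyl member, -0.09 e, is more negative than that at the transition state of the methylsulfonyl member, -0.06 e. I finish the charges on the alkene side. On C7 the calculation has a charge of -0.14 e on C7 at the transition state of the ethyl member beside a charge of -0.12 e on C7 at the transition state of the methylsulfonyl member.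

That leaves the third question. Where does each reaction end? The reaction energy in electronic energy between the separate, relaxed molecules of the two sides at ωB97M-V/def2-TZVP//B3LYP-D3(BJ)/def2-SVP in the gas phase for the methylsulfonyl member, -16.9 kcal/mol, is higher than that for the ethyl member, -22.7 kcal/mol.

And what do the barriers look like with the method that built the geometries? The barrier in electronic energy above the separated molecules at B3LYP-D3(BJ)/def2-SVP in the gas phase for the ethyl member, 7.4 kcal/mol, is lower than that for the methylsulfonyl member, 12.3 kcal/mol.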